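`Fc1ccc([C+]([CH:5]=[CH2:9])[CH:4]=[CH2:2])cc1>>Fc1ccc(C2=[CH:4][CH2:2][CH2:9][CH+:5]2)cc1`

`CC(C)[C+]([CH:5]=[CH2:9])[CH:4]=[CH2:2]>>CC(C)C1=[CH:4][CH2:2][CH2:9][CH+:5]1`

As drawn, from left to right, either reaction is a 4 pi electrocyclic ring closure of a pentadienyl cation.

Both reactions start from the same core: a chain of five carbons with the positive charge drawn on its central carbon. Two vinyl arms hang from that carbon. In one arm C4 is double-bonded to C2, and in the other C5 is double-bonded to C9. C2 and C9 are the methylene ends of the chain.

In the 4-fluorophenyl member and the isopropyl member alike, the new bond is C9-C2, which joins the two ends. C9-C5 drops to a single bond, and C4-C2 drops to a single bond. No bond breaks.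

The one group that changes stands on the central carbon. The 4-fluorophenyl member carries a benzene ring there, with fluorine on the ring carbon opposite the point of attachment. The isopropyl member carries a carbon bearing two methyl groups. The central carbon forms no new single bond. It is bonded to C4 and C5, the neighbours of the atoms that join, so the group stands one atom further off.

Each product is a five-membered carbon ring that still carries its group. As drawn, the group's ring carbon has a double bond to C4, and the positive charge stands on C5.

Each structure is the one optimised in the gas phase, with the solvent model added by a single-point calculation; which barrier is the lower is said only for gaps over 1.0 kcal/mol; the kind of energy and the level stay the same throughout: electronic energy, at B3LYP-D3(BJ)/def2-SVP; either member's barrier starts from the reactant at its lowest located minimum.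

In the gas phase the calculation gives 14.9 kcal/mol for the 4-fluorophenyl member and 9.0 kcal/mol for the isopropyl member; between the two lies a gap of 5.9 kcal/mol, the isopropyl member being the lower.

In a conductor-like polarizable continuum model of toluene the barrier is 12.5 kcal/mol for the 4-fluorophenyl member and 7.9 kcal/mol for the isopropyl member; the isopropyl member's is the lower by 4.6 kcal/mol.

The barriers move by -2.4 kcal/mol for the 4-fluorophenyl member and by -1.1 kcal/mol for the isopropyl member between the gas phase and the conductor-like model of toluene; the gap between the two, counted as the isopropyl member's barrier less the 4-fluorophenyl member's, changes from -5.9 kcal/mol to -4.6 kcal/mol, by 1.3 kcal/mol.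

Across 72 counted pairs of 38 reactions in this class, 1.9 kcal/mol is the median size of a barrier's move and 0.6 kcal/mol that of a gap's; eight of ten gaps move by 1.1 kcal/mol or less; the order that is called in the gas phase, in 61 pairs, stands in the conductor-like model of toluene in 59, is turned round in none and is too close to call in 2; the class's count takes in this pair too.

For a further pair of this class, the gap in the gas phase carries over to the conductor-like model of toluene as it is, within 1.1 kcal/mol in eight cases of ten; the barriers themselves move at least twice as far: 1.9 kcal/mol in the median against 0.6 kcal/mol; the 1.1 kcal/mol comes from the spread of the gaps' moves and says nothing of the error of the continuum model.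

The gap of this pair moves by 1.3 kcal/mol, which lies beyond the 1.1 kcal/mol that covers eight cases of ten; the pair's order holds: the isopropyl member has the lower barrier in the gas phase and in the conductor-like model of toluene.

How often such an estimate holds was counted on some computed cases of the class; for further cases it may hold less often.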